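Question: in the step `CCC(=O)[C:3]#[N+:8][N-:4]C.c1csc([CH:5]=[O:1])c1>>CCC(=O)[C:3]1=[N:8][N:4](C)[C@@H:5](c2cccs2)[O:1]1`, where partner A is `CCC(=O)[C:3]#[N+:8][N-:4]C`, which bears C3, N4 and N8, and partner B is `[O:1]=[CH:5]c1cccs1`, which bears O1 and C5, which bonds change, how far have they come at the transition state, and how high is the barrier?

The answer opens with the frontier orbitals of the two partners; here the level is PBE0-D3(BJ)/def2-TZVP//B3LYP-D3(BJ)/def2-SVP in the gas phase, energies are told in electronic energy and a barrier is measured from the complex of the two partners, save where something else is named. Partner A has the HOMO of partner A at -6.5 eV at B3LYP-D3(BJ)/def2-SVP and the LUMO of partner A at -1.5 eV at B3LYP-D3(BJ)/def2-SVP. Partner B has the HOMO of partner B at -7.1 eV at B3LYP-D3(BJ)/def2-SVP and the LUMO of partner B at -2.1 eV at B3LYP-D3(BJ)/def2-SVP. Which pairing of a filled with an empty orbital lies closer? The gap from the HOMO of partner A to the LUMO of partner B at B3LYP-D3(BJ)/def2-SVP, 4.4 eV, is smaller than the gap from the HOMO of partner B to the LUMO of partner A at B3LYP-D3(BJ)/def2-SVP, 5.6 eV.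

Now the structures. The step drawn here, read from left to right, is a 1,3-dipolar cycloaddition of a nitrile imine to a carbonyl group. Partner A is drawn as a chain of three atoms, with a positive charge on N8 in the middle and a negative charge on N4 at one end. C3, at the other end, carries a propanoyl group, and N4 carries a methyl group. In partner B, O1 and C5 share the double bond of the aldehyde group, and C5 carries a thiophene ring and one hydrogen. Comparing the two sides of the arrow, two bonds form: C3-O1 and N4-C5. The product holds a ring of five atoms: C3, N8, N4, C5 and O1. C3-N8 is drawn triple on the left and double on the right, while O1-C5 drops to a single bond. Two questions are open. How far has each new bond come at the saddle point, and where on the path does that point lie?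

Bond orders are Wiberg bond orders in the IAO basis and charges are IAO charges, at B3LYP-D3(BJ)/def2-SVP. The saddle point shows lengths of 2.07 Å for C3-O1 and 2.17 Å for N4-C5 at the transition state, compared with C3-O1 at 1.38 Å at the product end of the path and N4-C5 at 1.48 Å. Its new bonds carry a C3-O1 bond order of 0.26 at the transition state and an N4-C5 bond order of 0.29. The bonds present from the start stand there with a C3-N8 bond order of 2.02, an O1-C5 bond order of 1.53 and an N8-N4 bond order of 1.43. Turning to progress, C3-O1 has made 26% of its change in bond order, and N4-C5 has made 30% of its change in bond order. Which of the two has come further? N4-C5 and C3-O1 are about equally far along at the transition state. The two forming bonds have made 28% of their change in bond order on average at the transition state, and the saddle point is early. As for the course of the path, the path runs in one stage.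

Which partner gives electrons on the way to this point? Partner A has given up 0.14 e of charge at the transition state, and partner B has taken up 0.14 e of charge at the transition state.

What does it cost to bend each partner into shape? The electronic distortion energy of partner B at B3LYP-D3(BJ)/def2-SVP in the gas phase, 4.3 kcal/mol, is smaller than that of partner A, 18.9 kcal/mol. Opposite that cost stands an electronic interaction energy of -22.7 kcal/mol between the two distorted partners at the transition state at B3LYP-D3(BJ)/def2-SVP in the gas phase.

How high is the step? The calculation gives a barrier of 11.9 kcal/mol in electronic energy above the complex of the two partners at PBE0-D3(BJ)/def2-TZVP//B3LYP-D3(BJ)/def2-SVP in the gas phase. Where does it end? The step closes with a reaction energy of -38.6 kcal/mol in electronic energy between the minima at the two ends of the path at PBE0-D3(BJ)/def2-TZVP//B3LYP-D3(BJ)/def2-SVP in the gas phase.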